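The reactant `C=[C:7]1C[CH:9]=[N:2][C:1]1=O` is a ring of five atoms. C1 is a carbonyl carbon, bonded to N2 on one side and to C7 on the other. C7 carries a methylene group outside the ring through a double bond. A ring methylene group links C7 to C9, and C9 is doubly bonded to N2.

What has to change to reach `C=[C:7]1C[CH:9]1[N:2]=[C:1]=O`? C1-C7 breaks, so the carbonyl carbon is held by N2 alone. C7-C9 forms, which closes a ring of three carbon atoms that keeps its methylene group outside the ring. C9-N2 drops to a single bond, and C1-N2 rises to a double bond. The product thus has an isocyanate group hanging on C9.

How are the reacting atoms arranged at the saddle point? C1, N2, C9 and C7 form a ring of four atoms there. The saddle point and the minima on both sides of it were optimised at B3LYP-D3(BJ)/def2-SVP; each of the other levels is a single point on those geometries.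

How high is the barrier, and how does the number differ between these levels? A convention comes ahead of any energy: what follows is electronic energy at B3LYP-D3(BJ)/def2-SVP in the gas phase wherever nothing else is named, with each barrier counted from the minimum at the reactant end of the path.

What is the share of the dispersion term? Here, at B3LYP-D3(BJ)/def2-SVP, in electronic energy, the D3(BJ) dispersion term moves the barrier, counted from the minimum at the reactant end of the path, by 0.6 kcal/mol, which counts as about the same.

What does the step to the other named level do? For this saddle point, in electronic energy in the gas phase, the change from B3LYP-D3(BJ)/def2-SVP to M06-2X/def2-TZVP//B3LYP-D3(BJ)/def2-SVP lowers the barrier, counted from the minimum at the reactant end of the path, by 1.7 kcal/mol.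

Now the barriers themselves, in that order of levels. The calculation finds that on the geometries optimised at B3LYP-D3(BJ)/def2-SVP, the saddle point's and those of the minima on both sides, the barrier in electronic energy above the minimum at the reactant end of the path in the gas phase comes to 79.8 kcal/mol at B3LYP-D3(BJ)/def2-SVP, 79.2 kcal/mol at B3LYP/def2-SVP and 78.1 kcal/mol at M06-2X/def2-TZVP.

What remains is the energy of the product end against the reactant end. The geometry's own level has a reaction energy in electronic energy between the minima at the two ends of the path at B3LYP-D3(BJ)/def2-SVP in the gas phase that comes to 23.1 kcal/mol. With the dispersion term left out there is a reaction energy in electronic energy between the minima at the two ends of the path at B3LYP/def2-SVP//B3LYP-D3(BJ)/def2-SVP in the gas phase that comes to 21.7 kcal/mol. The third single point yields a reaction energy in electronic energy between the minima at the two ends of the path at M06-2X/def2-TZVP//B3LYP-D3(BJ)/def2-SVP in the gas phase that comes to 21.7 kcal/mol.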